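The bonds to be made and broken are named by the labels of the reaction as drawn: `[BH3-:9][NH3+:1].CC(C)/[CH:6]=[N:3]/C>>[BH2:9][NH2:1].CC(C)[CH2:6][NH:3]C`. As drawn, from left to right, this step is a transfer of two hydrogens from an amine borane to an imine. Two bonds form, H1-N3 and H9-C6, and two break, H1-N1 and B9-H9.

On the left stands the amine borane `[BH3-:9][NH3+:1]`. It is drawn with a formal positive charge on N1 and a formal negative charge on B9, and a single bond joins these two atoms. N1 carries three hydrogens, and H1 is the one that reacts. B9 also carries three hydrogens, and H9 is the one that reacts. The other two hydrogens on each atom stay where they are.

Its partner is the imine `C/[N:3]=[CH:6]/C(C)C`, whose reacting atoms are joined by the double bond C6-N3. C6 bears one hydrogen and an isopropyl group. N3 bears a methyl group and carries no hydrogen as drawn. Each end of this double bond receives one atom from the amine borane: N3 takes H1, which arrives from another nitrogen, and C6 takes H9, which arrives from boron. C6-N3 drops to a single bond.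

On the right stand two neutral molecules. The first is `[BH2:9][NH2:1]`, in which B9 and N1 each keep two hydrogens and the formal charges of the amine borane are gone. The drawn structures give B9-N1 as a single bond on both sides of the arrow. The second is the amine `C[NH:3][CH2:6]C(C)C`. Its N3 is bonded to the methyl group, to C6 and to the former H1. Its C6 is bonded to N3, to the isopropyl group, to its original hydrogen and to the former H9.

A path was followed from the saddle point down to both ends, with the two partners on one side and the two products on the other.

How far a bond has come means the share that it has made of its change in Wiberg bond order between the path's two ends; energies are electronic, at B3LYP-D3(BJ)/def2-SVP, in the gas phase, counted from the complex of the two partners. The step has a barrier of 18.1 kcal/mol and a reaction energy of -17.7 kcal/mol. The saddle point in numbers: H1-N3 1.31 Å (bond order 0.43), H9-C6 1.61 Å (bond order 0.28), H1-N1 1.27 Å (bond order 0.48) and B9-H9 1.33 Å (bond order 0.66). On the mean the four forming and breaking bonds have come 36% of their way at the saddle point; the 36 steps of its class computed alike show a median of 38%, eight of ten between 36% and 41%: this step lies at the lower edge of that span. Cut in two at their median reaction energy, -19.1 kcal/mol, these steps part so: the more downhill half has its saddle points at a median of 38%, the other half at 38%: in this class the two halves do not part clearly; this step is of the less downhill half. Beside two other classes computed alike, from the most downhill on, each with its median reaction energy and the median of how far the bonds have come at its saddle points: 410 steps of the kind a 1,3-dipolar cycloaddition of a nitrile sulfide to an alkene: -33.6 kcal/mol, 27%; this step's own class, 36 steps: -19.1 kcal/mol, 38%; 67 steps of the kind a [1,7]-sigmatropic hydrogen shift: -3.7 kcal/mol, 49%. At the more reliable ωB97M-V/def2-TZVP the median reaction energy for the 1,3-dipolar cycloaddition of a nitrile sulfide to an alkene would be about -44 kcal/mol in place of -33.6 kcal/mol.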